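In `Br[C:5]#[N+:8][O-:7].C1C[C:9](=[O:6])C1>>Br[C:5]1=[N:8][O:7][C:9]2(CCC2)[O:6]1`, the new bonds to be made are C5-O6 and O7-C9, and none of the drawn bonds breaks. The step drawn here, read from left to right, is a 1,3-dipolar cycloaddition of a nitrile oxide to a carbonyl group.

The first molecule, `Br[C:5]#[N+:8][O-:7]`, is bromonitrile oxide, an open chain of bromine, C5, N8 and O7. A triple bond joins C5 and N8, and a single bond joins N8 and O7. N8 bears a formal positive charge and O7 a formal negative charge, while C5 carries the bromine as its one substituent. The second molecule, `C1C[C:9](=[O:6])C1`, is cyclobutanone, a ring of four carbon atoms. C9 is the ring member that carries the carbonyl oxygen O6 through a double bond, and the other three ring atoms are methylene groups, two of them bonded directly to C9. The carbonyl carbon bears no hydrogen.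

The two ends of the chain, C5 and O7, are the atoms that take up the carbonyl group, and they do so crosswise: the carbon end bonds to the carbonyl oxygen, and the oxygen end bonds to the carbonyl carbon. C5-O6 forms and O7-C9 forms in the same step. C5-N8 drops to a double bond. O6-C9 drops to a single bond. The formal charges on N8 and O7 are absent from the drawn product.

The product, `Br[C:5]1=[N:8][O:7][C:9]2(CCC2)[O:6]1`, contains a new five-membered ring of C5, N8, O7, C9 and O6, with two oxygen atoms and one nitrogen atom among its members. In it, C5 bears the bromine, O6 and a double bond to N8. C9 is now a spiro centre shared with the four-membered ring, and it bears two oxygen atoms and two methylene groups.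

B3LYP-D3(BJ)/def2-SVP for energies, geometries and harmonic frequencies alike, ideal gases at 298.15 K and 1 atm each; in this class two molecules meet at the saddle point, and barriers count from the separated molecules. From electronic to Gibbs free energy a barrier adds three changes: zero-point energy, thermal enthalpy, and entropy times minus the temperature. A correction of +13.7 kcal/mol leads from 10.6 kcal/mol in electronic energy to 24.3 kcal/mol in free energy. Two molecules become one unit at the saddle point, so free motion turns into vibration: the entropy term alone comes to +13.7 kcal/mol. Four in five of 47 counted reactions of the class show a correction from +12.7 kcal/mol to +14.8 kcal/mol, median +13.7 kcal/mol; here it lies inside that range. A margin of 1.1 kcal/mol around the electronic barrier plus 13.7 kcal/mol took in at least four in five of these reactions: keep it for a further reaction. For this reaction the sum is 24.3 kcal/mol, the computed barrier 24.3 kcal/mol: a gap of 0.0 kcal/mol, inside the margin.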